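Here is the step as drawn; read it with me: `C(=O)(N[C@@H]1C(=O)N2[C@H](CC[CH:9]2)SCC1)[C@H](Cc1ccccc1)S.C(#N)[CH:6]=[CH2:8]>>C1[C@H:9]([CH2:8][CH:6]C#N)N2[C@@H](SCC[C@H](NC([C@@H](S)Cc3ccccc3)=O)C2=O)C1`. What sits on the reacting atoms? C9 carries one hydrogen and has two ring neighbours, a methylene carbon and the ring nitrogen, and that nitrogen also bears the ring carbonyl group. The substrate is bicyclic: a five-membered ring shares that nitrogen and the carbon next to it with a seven-membered ring that holds the sulfur atom. And on the other partner? C8 is the methylene end of the acrylonitrile, and its neighbour C6 carries the cyano group.

As drawn, the step is an attack of a carbon radical on an alkene bearing an acceptor group.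

Which bonds change, then? C9-C8 forms, and C8-C6 turns into a single bond. In the product, C6 carries one hydrogen, the cyano group and C8.

Two questions are open for you now. How far apart are C9 and C8 at the transition state? And how far has C8-C6 stretched there? Take the double bond of the acrylonitrile as your reference: C8-C6 at 1.33 Å in the path's first minimum. For the forming bond you find C9-C8 of length 2.26 Å in the transition state, alongside C8-C6 at 1.36 Å in the transition state. Set beside these the finished bonds: C9-C8 at 1.54 Å in the path's last minimum and C8-C6 at 1.49 Å in the path's last minimum.

How large is the barrier? Now for energies: gas-phase free energy (Grimme's treatment of low modes, 298 K, 1 atm) is meant, measured from the partners' complex. Behind energies and structures stands OrbMol v2, a neural network potential. For this step you get a barrier of 6.6 kcal/mol. And where does the step finish? The computation returns a reaction energy of -18.4 kcal/mol from start to end of the path. A single arrangement and conformer of the partners was followed, and a lower one is not ruled out. The potential was trained to match ωB97M-V with def2-TZVPD.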